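I begin with what the forecaster could see. It had the drawn structures, the list of bonds that change, the method and the medium. It had no energy, no length and no bond order from any calculation.

I look at the same drawing. The reactant is `NC(=O)COC=O`. With labels the whole step reads `O=[CH:2][O:7][CH2:4][C:8](=[O:1])[NH2:3]>>[O:7]=[CH2:4].O=[CH:2][O+:1]=[C-:8][NH2:3]`. A formyl group hangs on the ester oxygen O7. O7 is bonded to the methylene carbon C4. C4 is bonded to the amide carbon C8, and C8 carries the oxygen O1 and the nitrogen N3. Three bonds are at stake. O1-C2 forms. C8-C4 breaks. O7-C2 breaks. I count the reacting atoms round: O1, C2, O7, C4, C8. That is a ring of five. What leaves is `[CH2:4]=[O:7]`, built from C4 and O7. What stays is `[NH2:3][C-:8]=[O+:1][CH:2]=O`, where C8 is drawn with a negative charge and O1 with a positive one.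

Now the forecast. The forecaster reasoned that the formyl group moves from one oxygen to the other while the methylene carbon is expelled. It reasoned that C8 would end up as a divalent carbon, a carbene. It thought that the two neighbouring heteroatoms would steady that carbon by lone-pair donation, but that the fragment would still lie high above a closed-shell amide. The forecaster expected a strongly uphill step. The forecaster concluded that the transition state should therefore look like the products. It expected C8-C4 to be largely broken there. It expected O1-C2 to be fairly far along, and guessed its distance would be the shorter of the two. On the barrier, the forecaster argued that breaking a carbon-carbon single bond with scant compensation should be costly, and that making a carbene should add to the cost.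

I turn to the calculation, geometry first. The saddle point it gives has lengths of 1.43 Å for O1-C2 and 2.12 Å for C8-C4 and 2.36 Å for O7-C2 at the transition state. For reference, the calculation gives C8-C4 measuring 1.54 Å at the reactant end of the path and O1-C2 measuring 1.38 Å at the product end of the path.

How far has each bond gone? One convention before I answer: the bond orders are of Wiberg's kind, in the IAO basis and the charges are IAO charges, at B3LYP-D3(BJ)/def2-SVP. The calculation then finds that O1-C2 has covered 87% of the way to its product bond order at the transition state, and that C8-C4 has covered 59% of the way to its product bond order. For the ester bond, O7-C2 has covered 93% of the way to its product bond order. On the sequence, along the path O1-C2 changes before C8-C4, and along the path O7-C2 and O1-C2 change together. As an average, the three forming and breaking bonds have made 80% of their change in bond order on average at the transition state.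

I check the charges on the carbon that ends up divalent. The calculation gives C8 with a charge of 0.43 e at the reactant end of the path and then C8 with a charge of 0.16 e at the transition state.

Now I need energies, and a convention for them: barriers are counted from the minimum at the reactant end of the path; unless something else is named they are given in electronic energy, in the gas phase, at ωB97M-V/def2-TZVP//B3LYP-D3(BJ)/def2-SVP. How high is the climb? The calculation gives a barrier of 69.8 kcal/mol in electronic energy above the minimum at the reactant end of the path at ωB97M-V/def2-TZVP//B3LYP-D3(BJ)/def2-SVP in the gas phase. Where does the path end? The calculation gives a reaction energy of 64.1 kcal/mol in electronic energy between the minima at the two ends of the path at ωB97M-V/def2-TZVP//B3LYP-D3(BJ)/def2-SVP in the gas phase. Do the other methods move the climb? In the calculation, the same saddle point gives a barrier in electronic energy above the minimum at the reactant end of the path in the gas phase of 69.0 kcal/mol at B3LYP-D3(BJ)/def2-SVP, 70.5 kcal/mol at M06-2X/def2-TZVP and 69.8 kcal/mol at ωB97M-V/def2-TZVP.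

I go through the guesses one at a time. On the height: the blind forecast of 58.0 kcal/mol for the barrier in electronic energy above the minimum at the reactant end of the path at ωB97M-V/def2-TZVP//B3LYP-D3(BJ)/def2-SVP in the gas phase came out 11.8 kcal/mol too low. On where the saddle point sits: the blind forecast that the transition state would be late holds: the saddle point is late. On the new bond to the amide oxygen: the blind forecast of 1.75 Å for O1-C2 at the transition state came out 0.32 Å too long. On the carbon-carbon bond: the forecast of 2.05 Å for C8-C4 came out 0.07 Å too short, which counts as a hit.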